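Look at the step as drawn: `C[C@H]1[C@H]([N+](=O)[O-])[C@@H:6]2[C:3](=O)[O:4][C@H:8]1[CH:7]=[CH:1]2>>O=[C:3]=[O:4].C[C@H]1[C@H]([N+](=O)[O-])[CH:6]=[CH:1][CH:7]=[CH:8]1`. C6 carries the carbonyl carbon C3 and stands next to the carbon with the nitro group. C8 carries the ring oxygen O4 and stands next to the carbon with the methyl group. C1 and C7 form the bridge with the double bond between C6 and C8, and C3 and O4 form the other bridge, the ester link. Two bonds must break: C6-C3 and C8-O4. C3 leaves with O4 and its carbonyl oxygen as carbon dioxide, and a six-membered carbon ring remains, with its methyl and nitro groups on neighbouring carbons. In that ring, C6-C1 rises to a double bond, C7-C8 rises to a double bond, and C1-C7 drops to a single bond. O4-C3 rises to a double bond. The step drawn here, read from left to right, is a retro-Diels-Alder loss of carbon dioxide from the bicyclic adduct of a 2-pyrone and an alkene.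

A barrier for this step is always a barrier at some level, and that is the first thing a sceptic has to pin down. The saddle point and the minima on both sides were optimised at B3LYP-D3(BJ)/def2-SVP, and every other level is a single point on those geometries. How far does the barrier shift from one level to the next? How high is it at each? Does the reaction energy keep its sign? Read every energy as electronic energy at B3LYP-D3(BJ)/def2-SVP in the gas phase unless the sentence names something else, and every barrier as measured from the reactant at its lowest located minimum.

Three of the other levels share their functional with the geometry's level, and two do not. Start with the shifts. What does the first single point do to the barrier? From B3LYP-D3(BJ)/def2-SVP to B3LYP/6-31G(d)//B3LYP-D3(BJ)/def2-SVP the barrier, counted from the reactant at its lowest located minimum, moves by 0.4 kcal/mol, which counts as about the same; both barriers are in electronic energy in the gas phase. What of the dispersion term alone? At B3LYP-D3(BJ)/def2-SVP, in electronic energy, the D3(BJ) dispersion term moves the barrier, counted from the reactant at its lowest located minimum, by 0.3 kcal/mol, which counts as about the same. What does the basis set of the next single point do, with the dispersion term kept? From B3LYP-D3(BJ)/def2-SVP to B3LYP-D3(BJ)/def2-TZVP//B3LYP-D3(BJ)/def2-SVP the barrier, counted from the reactant at its lowest located minimum, falls by 2.5 kcal/mol; both barriers are in electronic energy in the gas phase. The remaining two levels carry other functionals, and each has to be asked separately. For the first of the pair, from B3LYP-D3(BJ)/def2-SVP to M06-2X/6-31G(d)//B3LYP-D3(BJ)/def2-SVP the barrier, counted from the reactant at its lowest located minimum, rises by 9.0 kcal/mol; both barriers are in electronic energy in the gas phase. For the second, from B3LYP-D3(BJ)/def2-SVP to ωB97X-D/6-311+G(d,p)//B3LYP-D3(BJ)/def2-SVP the barrier, counted from the reactant at its lowest located minimum, rises by 4.2 kcal/mol; both barriers are in electronic energy in the gas phase.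

Shifts still leave open the heights themselves. How high does the saddle point stand at each level, taken in the same order? The barrier in electronic energy above the reactant at its lowest located minimum in the gas phase, always with the saddle point and the minima on both sides as optimised at B3LYP-D3(BJ)/def2-SVP, comes to 32.3 kcal/mol at B3LYP-D3(BJ)/def2-SVP, 31.9 kcal/mol at B3LYP/6-31G(d), 32.6 kcal/mol at B3LYP/def2-SVP, 29.8 kcal/mol at B3LYP-D3(BJ)/def2-TZVP, 41.3 kcal/mol at M06-2X/6-31G(d) and 36.5 kcal/mol at ωB97X-D/6-311+G(d,p).

Now the two sides of the step: carbon dioxide and the six-membered ring, each relaxed on its own, against the bicyclic reactant. What does each level make of that difference? The starting figure is a -5.1 kcal/mol reaction energy at B3LYP-D3(BJ)/def2-SVP in the gas phase, in electronic energy, between the separate, relaxed molecules of the two sides. Next comes a -9.8 kcal/mol reaction energy at B3LYP/6-31G(d)//B3LYP-D3(BJ)/def2-SVP in the gas phase, in electronic energy, between the separate, relaxed molecules of the two sides. Beside it stands a -11.3 kcal/mol reaction energy at B3LYP/def2-SVP//B3LYP-D3(BJ)/def2-SVP in the gas phase, in electronic energy, between the separate, relaxed molecules of the two sides. The following single point yields a -11.6 kcal/mol reaction energy at B3LYP-D3(BJ)/def2-TZVP//B3LYP-D3(BJ)/def2-SVP in the gas phase, in electronic energy, between the separate, relaxed molecules of the two sides. For the first of the other pair, the step has a 0.9 kcal/mol reaction energy at M06-2X/6-31G(d)//B3LYP-D3(BJ)/def2-SVP in the gas phase, in electronic energy, between the separate, relaxed molecules of the two sides. The final single point brings a -6.8 kcal/mol reaction energy at ωB97X-D/6-311+G(d,p)//B3LYP-D3(BJ)/def2-SVP in the gas phase, in electronic energy, between the separate, relaxed molecules of the two sides.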